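For the reaction `Nc1c[n:5]c2c(c(=O)n([C@H]3CC[C@@H](C(C)C)CC3)c([nH]2)=O)c1.[CH2:6](C(NC)=O)[Cl:8]>>n1(c(c2c([nH]c1=O)[n+:5](cc(N)c2)[CH2:6]C(NC)=O)=O)[C@H]1CC[C@H](CC1)C(C)C.[Cl-:8]`, how large is the barrier, and how long are N5-C6 and C6-Cl8 in the transition state?

A forecaster could see the structures and which bonds change; it could see no number of the calculation. On the left stand two neutral molecules: the substrate, with its ring nitrogen N5, and the chloroacetamide, with its methylene carbon C6 bearing Cl8. On the right N5 carries a formal positive charge, and Cl8 is chloride. N5-C6 forms and C6-Cl8 breaks. In kind, the step is a halide displacement at carbon by the ring nitrogen of a pyridine-type ring.

The forecaster reasoned that turning two neutral molecules into a charge-separated pair would be costly. It thought the amide carbonyl next to C6 should activate that carbon. N5 was thought to be only moderately nucleophilic. The forecaster judged that the hydrogens on the neighbouring ring nitrogen and on the amide nitrogen could bind the departing chloride internally and that this should matter most. It reasoned that contacts binding the two partners would have to be reorganised at a cost. Even so it expected a barrier below that of an unactivated case. The forecaster argued that charge separation should make the transition state late and stretch C6-Cl8 far beyond its normal length. It thought the carbonyl and the contacts to chloride would ease this a little. It guessed one length for each changing bond.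

Geometries and energies are those of OrbMol v2, a neural network potential. Counting starts at the complex of the two partners, with gas-phase electronic energy, unless noted.

The height of the step comes now. The calculation arrives at a barrier that comes to 36.2 kcal/mol. The blind guess of 25.0 kcal/mol for the barrier lies 11.2 kcal/mol under the calculated value. The path started from a single starting conformer.

Now the arrangement at C6. The saddle point has N5-C6-Cl8 at 171° in the transition structure. For the bonds and the partners, GFN2-xTB yielded charges and Wiberg bond orders. The two changing bonds show a bond order of 0.42 for N5-C6 in the transition structure and a bond order of 0.45 for C6-Cl8. Between the partners, the substrate has given up charge at the transition state, and the chloroacetamide has taken up charge at the transition state.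

The new bond to N5 is the next question. The product has N5-C6 measuring 1.48 Å at the product end, and the saddle point has N5-C6 measuring 1.93 Å in the transition structure. The guess of 1.98 Å for N5-C6 is 0.05 Å longer than the calculated value.

There remains the bond to chlorine. The reactant has C6-Cl8 at 1.79 Å at the reactant end of the path, and the saddle point has C6-Cl8 at 2.37 Å in the transition structure. The guess of 2.30 Å for C6-Cl8 is 0.07 Å shorter than the calculated value. The potential was fitted to ωB97M-V/def2-TZVPD.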